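`CCO[C:3]1=[CH:11][C@H:7]2[CH2:6][CH2:5][C@@H:1]1[C:8](C#N)=[C:4]2C#N`

An ethoxy group sits on C3, which is bonded to the bridgehead C1, and cyano groups sit on C8 and C4, which are bonded to the bridgeheads C1 and C7 respectively. C11 carries a hydrogen and links C3 to C7, while the two methylene carbons C5 and C6 form the saturated bridge between C1 and C7. The step as drawn is `CCO[C:3]1=[CH:11][C@H:7]2[CH2:6][CH2:5][C@@H:1]1[C:8](C#N)=[C:4]2C#N>>CCO[c:3]1[cH:11][cH:7][c:4](C#N)[c:8](C#N)[cH:1]1.[CH2:6]=[CH2:5]`. The step drawn here, read from left to right, is a retro-Diels-Alder loss of an alkene from a bicyclooctadiene to an arene. The bonds C1-C5 and C7-C6 break, C5 and C6 leave as ethylene, and the six remaining ring carbons end up in a benzene ring.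

The forecaster reasoned that the conjugation gained in the new ring should largely pay for the two broken single bonds. It thought that the cyano groups would add a little through conjugation with that ring. The forecaster concluded that the reaction should release energy. For the barrier, the forecaster pictured one synchronous event for both breaking bonds. It reasoned that the ethoxy and cyano groups should polarize the saddle point and lower the barrier below that of a bare hydrocarbon cage.

Putting numbers on the step needs a convention. Barriers are counted from the reactant at its lowest located minimum; unless something else is named they are given in electronic energy, in the gas phase, at ωB97M-V/def2-TZVP//B3LYP-D3(BJ)/def2-SVP. The calculation gives a barrier in electronic energy above the reactant at its lowest located minimum at ωB97M-V/def2-TZVP//B3LYP-D3(BJ)/def2-SVP in the gas phase that comes to 38.8 kcal/mol. The blind forecast of 36.0 kcal/mol for the barrier in electronic energy above the reactant at its lowest located minimum at ωB97M-V/def2-TZVP//B3LYP-D3(BJ)/def2-SVP in the gas phase lies 2.8 kcal/mol under the calculated value.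

The starting point of the count is the next thing to settle. Counted from the minimum at the reactant end of the path, the same saddle point has a barrier in electronic energy above the minimum at the reactant end of the path at ωB97M-V/def2-TZVP//B3LYP-D3(BJ)/def2-SVP in the gas phase that comes to 37.6 kcal/mol.

The level of theory is the other variable. On the geometries optimised at B3LYP-D3(BJ)/def2-SVP, the saddle point's and those of the minima on both sides, the barrier in electronic energy above the reactant at its lowest located minimum in the gas phase comes to 32.5 kcal/mol at B3LYP-D3(BJ)/def2-SVP, 37.6 kcal/mol at M06-2X/6-31G(d), 38.9 kcal/mol at PBE0-D3(BJ)/def2-SVP, 36.8 kcal/mol at PBE0-D3(BJ)/def2-TZVP and 38.8 kcal/mol at ωB97M-V/def2-TZVP. Three of these levels can be set against the level of the geometries themselves. Set against B3LYP-D3(BJ)/def2-SVP, M06-2X/6-31G(d)//B3LYP-D3(BJ)/def2-SVP raises the barrier, counted from the reactant at its lowest located minimum, by 5.1 kcal/mol, both in electronic energy in the gas phase. In the same comparison, set against B3LYP-D3(BJ)/def2-SVP, PBE0-D3(BJ)/def2-SVP//B3LYP-D3(BJ)/def2-SVP raises the barrier, counted from the reactant at its lowest located minimum, by 6.4 kcal/mol, both in electronic energy in the gas phase. For the wider basis set, set against B3LYP-D3(BJ)/def2-SVP, PBE0-D3(BJ)/def2-TZVP//B3LYP-D3(BJ)/def2-SVP raises the barrier, counted from the reactant at its lowest located minimum, by 4.3 kcal/mol, both in electronic energy in the gas phase.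

The step leads on to the products. The path ends with a reaction energy in electronic energy between the minima at the two ends of the path at ωB97M-V/def2-TZVP//B3LYP-D3(BJ)/def2-SVP in the gas phase that comes to 3.3 kcal/mol. Its ends also show a reaction energy in electronic energy between the minima at the two ends of the path at B3LYP-D3(BJ)/def2-SVP in the gas phase that comes to -0.4 kcal/mol. The separated molecules give a reaction energy in electronic energy between the separate, relaxed molecules of the two sides at ωB97M-V/def2-TZVP//B3LYP-D3(BJ)/def2-SVP in the gas phase that comes to 6.7 kcal/mol. The blind forecast of -14.0 kcal/mol for the reaction energy in electronic energy between the separate, relaxed molecules of the two sides at ωB97M-V/def2-TZVP//B3LYP-D3(BJ)/def2-SVP in the gas phase lies 20.7 kcal/mol under the calculated value.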